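Which groups sit on or next to the reacting atoms? The structures as drawn give the answer: `C=C/[CH:7]=[N+:6](/C)[O-:3].N#CC[CH:2]=[CH2:9]>>C=C[C@H:7]1[N:6](C)[O:3][CH2:9][C@@H:2]1CC#N`.

The step drawn here, read from left to right, is a 1,3-dipolar cycloaddition of a nitrone to an alkene.

What does the nitrone carry at its reacting atoms? C7 bears one hydrogen and a vinyl group, and a double bond joins it to N6. N6 bears a methyl group and O3. N6 holds the formal positive charge of the molecule and O3 the formal negative charge. O3 has no further substituent.

What does the alkene carry? Its double bond joins C2 and C9. C2 bears one hydrogen and a cyanomethyl group, whose methylene carbon stands between C2 and the cyano group. C9 is a bare methylene end.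

Which bonds change? Two bonds form. C7-C2 joins the carbon end of the nitrone to the substituted carbon of the alkene, and O3-C9 joins the oxygen to the methylene end. C7-N6 drops to a single bond, and C2-C9 drops to a single bond. Neither the vinyl group nor the cyano group has a bond among those that change.

What shape does the saddle point have? There the reacting atoms C7, N6, O3, C9 and C2 form a ring of five atoms, and the transition state is endo.

What is new in the product? A saturated five-membered ring now runs through N6, O3, C9, C2 and C7, and N6 and O3 carry no formal charge. C7 bears the vinyl group and C2 the cyanomethyl group, and each of these two carbons is a stereocentre as drawn.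

On geometries from B3LYP-D3(BJ)/def2-SVP throughout: electronic energies in the gas phase, with barriers from the separated molecules. +3.6 kcal/mol: by so much this step's barrier moves from B3LYP-D3(BJ)/def2-SVP, 11.3 kcal/mol, to ωB97M-V/def2-TZVP, 14.9 kcal/mol. Eight of ten of the 299 steps of its class computed alike show a move between +4.1 kcal/mol and +6.8 kcal/mol, with a median of +5.3 kcal/mol: this step lies under the lower end of that span. For a next step of this class computed alike: add the class's median to the barrier at B3LYP-D3(BJ)/def2-SVP and allow for 1.5 kcal/mol: so near the sum came to the barrier at ωB97M-V/def2-TZVP in eight of ten or more of these steps. For this step the sum is 16.6 kcal/mol and the barrier at ωB97M-V/def2-TZVP 14.9 kcal/mol: 1.7 kcal/mol apart, outside the allowance.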